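Question: how does `CCC(O)NC(C)N` split off ethane in a single step, where along the path do the bonds change, and how high is the barrier?

Start with the drawn structures. In `C[CH:4](N)[NH:6][CH:8](O)[CH2:1]C` the carbon C4 carries a methyl group, an amino group, the hydrogen H4 and the nitrogen N6. N6 links C4 to C8. C8 carries a hydroxyl group and the methylene carbon C1, which belongs to an ethyl group. The products are `C/[C:4](N)=[NH+:6]\[CH-:8]O` and `C[CH3:1]`. To get there, C4-H4 breaks, C8-C1 breaks, and C1-H4 forms. In the drawn product C4-N6 rises to a double bond, N6 bears a formal positive charge and C8 a formal negative one. The reacting atoms H4, C4, N6, C8 and C1 form a ring of five atoms at the transition state.

From these structures alone a forecaster reasoned as follows. It reasoned that the charge-separated fragment should be very costly without a surrounding medium, so the step should cost a great deal of energy. The forecaster concluded that the transition state would therefore be late. The forecaster argued that C1 could take up the hydrogen only once its bond to C8 had stretched, so C8-C1 was expected to change before C1-H4. The forecaster pictured a path in two stages, a stretching of the carbon-carbon bond that would give way to a shift of the hydrogen. The forecaster thought that the amino groups and the hydroxyl group would help somewhat, but it expected a barrier above that of ordinary fragmentations of this cyclic type.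

Now the path itself, from the reactant end to the product end. Two conventions come in here: the level is B3LYP-D3(BJ)/def2-SVP in the gas phase and the energies are given in electronic energy, unless something else is named; a barrier is counted from the minimum at the reactant end of the path, and bond orders are Wiberg bond orders in the IAO basis.

The place to look at on the way up is the carbon-carbon bond next to the hydroxyl group, set beside the two bonds to H4: 24% into the stretch of the path in which the bonds change, the electronic energy at B3LYP-D3(BJ)/def2-SVP in the gas phase stands at 52.9 kcal/mol above the minimum at the reactant end of the path; C1-H4 is 1.98 Å long (bond order 0.05), C8-C1 is 2.22 Å long (0.72), C4-H4 is 1.09 Å long (0.88).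

What is the height of the top? The calculation gives a 76.3 kcal/mol barrier in electronic energy above the minimum at the reactant end of the path at B3LYP-D3(BJ)/def2-SVP in the gas phase. A single-point energy on the same geometry yields an 86.5 kcal/mol barrier in electronic energy above the minimum at the reactant end of the path at ωB97M-V/def2-TZVP//B3LYP-D3(BJ)/def2-SVP in the gas phase. On the height, the blind forecast of 62.0 kcal/mol for the barrier in electronic energy above the minimum at the reactant end of the path at B3LYP-D3(BJ)/def2-SVP in the gas phase came out 14.3 kcal/mol too low.

Where does the top lie among the bond changes? The blind forecast that the transition state would be late does not hold: judged by how far the bond changes have come, the transition state is central.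

Beyond the top the thing to watch is H4 between its two carbon atoms, and what remains between C8 and C1: 74% into the stretch of the path in which the bonds change, the electronic energy at B3LYP-D3(BJ)/def2-SVP in the gas phase stands at 68.0 kcal/mol above the minimum at the reactant end of the path; C1-H4 is 1.17 Å long (bond order 0.77), C8-C1 is 2.64 Å long (0.11), C4-H4 is 1.65 Å long (0.19).

How do the two bonds to H4 relate to one another? In the computed bond orders, along the path C1-H4 and C4-H4 change together. As to the carbon-carbon bond and the new bond to hydrogen, the blind forecast that C8-C1 would change before C1-H4 along the path has the numbers leaning for it: they put C8-C1 ahead, though not by enough on every measure for a firm call. Concerning the profile as a whole, the forecast that the path would run in two stages does not hold: the path has a single stage.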